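A: Start with what is drawn in `Fc1ccccc1/[N:4]=[CH:3]/[O:5][c:6]1ccccc1`. N4 carries a 2-fluorophenyl ring and is double-bonded to C3. C3 bears one hydrogen and O5, and O5 carries an unsubstituted phenyl ring through C6.

B: And the partner?

A: In `N#Cc1ccc(/[N:4]=[CH:3]/[O:5][c:6]2ccccc2)cc1` the phenyl ring on O5 and the hydrogen on C3 stay as they are. The group on N4 is now 4-cyanophenyl. The fluorine stands ortho to the ring carbon bonded to N4, and the cyano group stands para to it.

B: What happens to these atoms?

A: The step as drawn for the first member is `Fc1ccccc1/[N:4]=[CH:3]/[O:5][c:6]1ccccc1>>Fc1ccccc1[N:4]([CH:3]=[O:5])[c:6]1ccccc1`, and the second runs the same way. C6-N4 forms and C6-O5 breaks, so the phenyl ring moves from oxygen to nitrogen. O5-C3 rises to a double bond, and C3-N4 drops to a single bond.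

B: The varied group sits on N4, an atom of the forming bond. What would one expect from the structures alone?

A: The forecaster pictured N4 as the nucleophile attacking C6 with O5 departing. The para cyano group should pull density away from the lone pair on N4 and should make that nitrogen a poorer nucleophile. An ortho fluorine should act on that lone pair much more weakly. The forecaster concluded that the 2-fluorophenyl nitrogen would be the better nucleophile. The forecaster expected the 2-fluorophenyl member to have the lower barrier and guessed a figure for the gap.

B: Now the barriers.

A: Energies are given in electronic energy at ωB97M-V/def2-TZVP//B3LYP-D3(BJ)/def2-SVP in the gas phase, unless something else is named, and a barrier is counted from the reactant at its lowest located minimum. On the order of the two members, the blind forecast that the 2-fluorophenyl member would have the lower barrier holds: the barrier in electronic energy above the reactant at its lowest located minimum at ωB97M-V/def2-TZVP//B3LYP-D3(BJ)/def2-SVP in the gas phase for the 2-fluorophenyl member, 44.5 kcal/mol, is lower than that for the 4-cyanophenyl member, 46.9 kcal/mol. The blind forecast of 2.5 kcal/mol for the gap by which the 2-fluorophenyl member would lie below the other, both barriers taken in electronic energy above the reactant at its lowest located minimum at ωB97M-V/def2-TZVP//B3LYP-D3(BJ)/def2-SVP in the gas phase, came out 0.1 kcal/mol too large, which counts as a hit.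

B: And the difference itself, going from one group on N4 to the other?

A: With 4-cyanophenyl in place of 2-fluorophenyl, the barrier in electronic energy above the reactant at its lowest located minimum at ωB97M-V/def2-TZVP//B3LYP-D3(BJ)/def2-SVP in the gas phase of the 4-cyanophenyl member lies 2.4 kcal/mol above that of the 2-fluorophenyl member.

B: What of the transition states? Take C6-N4, the bond at the changed atom, and then C6-O5.

A: By bond order is meant the Wiberg bond order in the IAO basis, at B3LYP-D3(BJ)/def2-SVP. At the transition state of the 2-fluorophenyl member, C6-O5 and C6-N4 are about equally far along, and C6-O5 and C6-N4 are about equally far along at the transition state of the 4-cyanophenyl member.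

B: And between the two members?

A: Set side by side, the two members are about the same in the mean share of their change in bond order that the two forming and breaking bonds have made, the share of its change in bond order that C6-N4 has made, the share of its change in bond order that C6-O5 has made and the synchronicity, all at the transition state. As for the place on the path, the transition state is central in both members.

B: Where does the step end?

A: The reaction energy in electronic energy between the separate, relaxed molecules of the two sides at ωB97M-V/def2-TZVP//B3LYP-D3(BJ)/def2-SVP in the gas phase for the 2-fluorophenyl member, -16.6 kcal/mol, and that for the 4-cyanophenyl member, -16.0 kcal/mol, are about the same.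

B: One more pair of barriers, from the functional that gave the geometries?

A: The barrier in electronic energy above the reactant at its lowest located minimum at B3LYP-D3(BJ)/def2-SVP in the gas phase for the 2-fluorophenyl member, 43.1 kcal/mol, is lower than that for the 4-cyanophenyl member, 45.0 kcal/mol.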